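Problem. Consider the fragmentation `[H]/N=[C:4](/C)[C:6](=[O:8])[NH:5]O>>[H]/N=[CH:4]/C.O[N:5]=[C:6]=[O:8]`, in which one molecule gives two. How high is the barrier, and is the transition state early, central or late? The convention wanted is this: barriers are counted from the reactant as the data set optimised it on its own; unless something else is named they are given in electronic energy, in the gas phase, at B3LYP-D3/TZVP. The energies are the RGD1 data set's own, at B3LYP-D3/TZVP; the set assigned the saddle point to this reaction with a trained classifier and reports no path followed from it at a DFT level; bond orders and charges are ours, at B3LYP-D3(BJ)/def2-SVP on the data set's geometries.

Solution. Read the reactant `[H]/N=[C:4](/C)[C:6](=[O:8])[NH:5]O` as drawn. C4 is the imine carbon; it carries a methyl group and is bonded to the carbonyl carbon C6. C6 carries O8 and the nitrogen N5, and N5 holds a hydroxyl group and the hydrogen H5. In the products, `[H]/N=[CH:4]/C` has the former H5 on C4, and `O[N:5]=[C:6]=[O:8]` keeps N5, C6 and O8 in a cumulated chain. Setting the two sides next to each other gives the bookkeeping. C6-C4 breaks. N5-H5 breaks. C4-H5 forms. N5-C6 rises to a double bond.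

Which atoms have to meet at the saddle point? H5 sits on N5, and its new partner C4 is two bonds from N5, with C6 between them. So the reacting atoms C4, C6, N5 and H5 close a ring of four.

Where does the hydrogen sit in that ring, and how stretched is the carbon-carbon bond? The calculation gives C4-H5 at 1.35 Å and N5-H5 at 1.37 Å and C6-C4 at 1.93 Å at the transition state.

How far has each bond changed? For what these words mean, charges are IAO charges and bond orders are Wiberg bond orders in the IAO basis, at B3LYP-D3(BJ)/def2-SVP on the data set's geometries. For the three bonds in turn: C4-H5 stands at 43% of its change in bond order at the transition state, N5-H5 stands at 60% of its change in bond order, and C6-C4 stands at 55% of its change in bond order. As an average, the three forming and breaking bonds have made 53% of their change in bond order on average. How evenly do the changes run? The calculation gives a synchronicity of 0.91 at the transition state. What of the bonds that stay in the chain? The calculation gives a bond order of 1.45 for N5-C6 at the transition state and a bond order of 1.85 for C6-O8.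

What kind of transition state is this, then? According to the calculation, the transition state is central.

How high is the climb? The calculation gives a barrier of 79.4 kcal/mol in electronic energy at B3LYP-D3/TZVP in the gas phase (above the reactant as the data set optimised it on its own).

Where do the two products stand in energy? The calculation gives a reaction energy of 30.7 kcal/mol in electronic energy at B3LYP-D3/TZVP in the gas phase (between the molecules of the two sides, each as the data set optimised it on its own).

What does the back reaction have to climb, when the hydroxy isocyanate and the imine recombine? The calculation gives a reverse barrier of 48.7 kcal/mol in electronic energy at B3LYP-D3/TZVP in the gas phase (above the separate products, each as the data set optimised it on its own).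

The answer: a barrier of 79.4 kcal/mol in electronic energy at B3LYP-D3/TZVP in the gas phase (above the reactant as the data set optimised it on its own); a central transition state.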